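`FC(F)(F)c1ccc([C:7]#[CH:1])cc1.Cl[B:8](Cl)[Cl:6]`

The alkyne carbon C7 carries the benzene ring, and that ring holds a trifluoromethyl group at the position opposite C7. Its neighbour C1 carries one hydrogen. B8 carries three chlorine atoms, and Cl6 is one of them. The reaction as drawn is `FC(F)(F)c1ccc([C:7]#[CH:1])cc1.Cl[B:8](Cl)[Cl:6]>>FC(F)(F)c1ccc(/[C:7](=[CH:1]/[Cl:6])[B:8](Cl)Cl)cc1`.

As drawn, from left to right, this step is a haloboration of an alkyne, boron and the halogen adding to one side over four centres.

Two bonds form, C7-B8 and C1-Cl6, and one breaks, B8-Cl6. How high does the saddle point of this change lie, and is its height a single number?

Any answer needs a convention. Energies are given in electronic energy at ωB97M-V/def2-TZVP//B3LYP-D3(BJ)/def2-SVP in the gas phase, unless something else is named, and a barrier is counted from the separated molecules. On that footing the calculation finds a barrier of 20.5 kcal/mol in electronic energy above the separated molecules at ωB97M-V/def2-TZVP//B3LYP-D3(BJ)/def2-SVP in the gas phase.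

What happens to this figure when the kind of energy changes? Zero-point energy is the nearest step away from the bare electronic energy, and here the saddle point stands at a barrier of 20.8 kcal/mol in electronic energy with zero-point energy above the separated molecules at ωB97M-V/def2-TZVP//B3LYP-D3(BJ)/def2-SVP in the gas phase. Enthalpy comes next, with a barrier of 20.6 kcal/mol in enthalpy above the separated molecules at ωB97M-V/def2-TZVP//B3LYP-D3(BJ)/def2-SVP in the gas phase.

The next quantity is the one that enters the rate of a step: the difference between the transition state and the starting point of the count, taken at a given temperature. The plain harmonic treatment gives a barrier of 31.9 kcal/mol in free energy (harmonic, 1 atm) above the separated molecules at ωB97M-V/def2-TZVP//B3LYP-D3(BJ)/def2-SVP in the gas phase. A separate treatment of the low modes gives a barrier of 33.4 kcal/mol in free energy (low modes after Grimme, 1 atm) above the separated molecules at ωB97M-V/def2-TZVP//B3LYP-D3(BJ)/def2-SVP in the gas phase.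

The standard state is the remaining item. With the harmonic treatment, the change of standard state gives a barrier of 30.0 kcal/mol in free energy (harmonic, 1 M) above the separated molecules at ωB97M-V/def2-TZVP//B3LYP-D3(BJ)/def2-SVP in the gas phase. With the low modes treated apart, it gives a barrier of 31.5 kcal/mol in free energy (low modes after Grimme, 1 M) above the separated molecules at ωB97M-V/def2-TZVP//B3LYP-D3(BJ)/def2-SVP in the gas phase.

From where is the climb counted? Two partners offer two zeros: the separated molecules, and the complex that they form. The complex as zero gives a barrier of 24.9 kcal/mol in electronic energy above the complex of the two partners at ωB97M-V/def2-TZVP//B3LYP-D3(BJ)/def2-SVP in the gas phase. In free energy, the same zero gives a barrier of 26.0 kcal/mol in free energy (low modes after Grimme, 1 M) above the complex of the two partners at ωB97M-V/def2-TZVP//B3LYP-D3(BJ)/def2-SVP in the gas phase.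

How far apart do the two zeros lie? Counted from the complex of the two partners the barrier in electronic energy at B3LYP-D3(BJ)/def2-SVP in the gas phase is 6.6 kcal/mol higher than counted from the separated molecules. One caution: in a basis of this size each partner borrows the other's basis functions once the two are close, which lowers the complex and the transition state by a few kcal/mol against the separated molecules (basis-set superposition).

Where does the step lead? The path has a reaction energy in electronic energy between the minima at the two ends of the path at B3LYP-D3(BJ)/def2-SVP in the gas phase that comes to -11.4 kcal/mol. The step has a reaction energy in electronic energy between the minima at the two ends of the path at ωB97M-V/def2-TZVP//B3LYP-D3(BJ)/def2-SVP in the gas phase that comes to -10.4 kcal/mol.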